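Let us begin with what the forecaster had on the board, and what it lacked. It had the drawn reactant `[H]/N=[C:1](/N)[CH:6](C)[O:5][C:2](C)=O`, the two drawn products `C[CH:6]=[O:5]` and `[H]/N=[C:1](/N)[C:2](C)=O`, and the list of bonds that change. It had no geometry, no bond order and no energy.

We read the drawing ourselves. In the reactant, C1 is the amidine carbon and is bonded to C6. C6 bears a methyl group and the oxygen O5, and O5 is bonded to the acetyl carbon C2. Between reactant and products, C2-C1 forms, C6-C1 breaks and C2-O5 breaks. In the products, C6 and O5 are the carbonyl group of the aldehyde, and C1 is bonded to C2. The four reacting atoms C1, C6, O5 and C2 make a ring of four atoms at the transition state.

Now the reasoning of the forecast. The forecaster reasoned that so small a ring would force the forming and breaking bonds into poor alignment. It expected no help from orbital symmetry for the shuffling of electrons around the ring, so the barrier should be high whatever the substituents. The forecaster thought that the two nitrogens would make C1 a nucleophile (a mistake, as an amidine is electrophilic at carbon and nucleophilic at its imine nitrogen) and that C2 would be a good electrophile, which on that premise should take something off the cost of the new carbon-carbon bond. The methyl group on C6 was expected to support the growing carbonyl group. Neither effect, the forecaster argued, would remove the penalty of the four-centre arrangement. From a count of bonds traded, the forecaster judged that the two sides should lie close in energy, and it concluded that the transition state should therefore be central. It pictured C2-O5 as stretched beyond a normal bond but not severed. C6-C1 was expected to be stretched further.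

Bond orders (Wiberg, IAO basis) and IAO charges are ours, at B3LYP-D3(BJ)/def2-SVP on the geometries of the RGD1 data set. The saddle point and the energies are that set's own: electronic energies at B3LYP-D3/TZVP in the gas phase, each side as the set optimised it, each molecule on its own. The set assigned the saddle point to this reaction with a trained classifier, and it reports no path followed from it at a DFT level.

We take the geometry of the four-atom ring bond by bond. For the carbon-carbon bond that breaks, the optimised saddle point has C6-C1 at 2.12 Å at the transition state. On that distance, the forecast of 2.05 Å for C6-C1 is 0.07 Å shorter than the calculated value and counts as a hit. The acyl-oxygen bond is next, and here we find C2-O5 at 1.79 Å. The forecast of 1.85 Å for C2-O5 is 0.06 Å longer than the calculated value and counts as a hit. The bond that forms closes the ring, with C2-C1 at 2.07 Å.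

How far has each bond come in bond order? For the forming bond, C2-C1 stands at 38% of its change in bond order. For the two breaking bonds, C6-C1 stands at 63% of its change in bond order, and C2-O5 stands at 59% of its change in bond order. Over the set, on average the three forming and breaking bonds stand at 53% of their change in bond order. As to where the saddle point stands between the two sides: the blind forecast that the transition state would be central holds: this is a central transition state.

Now the energies. Between the two sides the calculation gives a 22.1 kcal/mol reaction energy. At this level, the separate products lie further above the reactant than the forecaster guessed when it put the two sides close in energy. For the way back we have a reverse barrier of 58.2 kcal/mol above the separate products. The forward climb comes out as a barrier above the reactant that comes to 80.3 kcal/mol. On this height, the blind forecast of 50.0 kcal/mol for the barrier lies 30.3 kcal/mol under the calculated value.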